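How high is the barrier when this vinyl diazo compound closes its ring, and how close can someone come who has only the structures to go on?

Let us start with what the forecaster had in front of it. It could see the two structures, the bonds that change, the level, the medium and what was being asked. It could see no number from the calculation: no energy, no distance, no bond order. So we stand where it stood, and we read the drawing before anything else.

Here is the step as drawn: `Fc1c(F)c(F)c([C:6]([CH:9]=[CH2:7])=[N+:1]=[N-:2])c(F)c1F>>Fc1c(F)c(F)c([C:6]2=[CH:9][CH2:7][N:2]=[N:1]2)c(F)c1F`.

As drawn, from left to right, this step is a 1,5-electrocyclisation of a vinyldiazo compound to a 3H-pyrazole.

Take the left side atom by atom. C6 is the diazo carbon. It carries three things: the pentafluorophenyl ring, the vinyl group and the two diazo nitrogens. In the vinyl group C9 is the inner carbon, bound to C6, and C7 is the methylene end. In the diazo group N1 is the inner nitrogen, with the formal positive charge, and N2 is the outer one, with the formal negative charge. The open chain runs C7, C9, C6, N1, N2, and its two ends are C7 and N2.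

Now the right side. The product is a five-membered ring with a pentafluorophenyl group on it. C7 and N2 are joined there, and C7-N2 is the new bond. C7-C9 and C6-N1 drop to single bonds and C9-C6 rises to a double bond. The formal charges on N1 and N2 are gone from the drawing of the product.

The forecaster pictured a concerted pericyclic closure of a six-electron system like a pentadienyl anion. It reasoned that N2 would swing onto C7 while the double bonds shifted along the chain. The forecaster thought the pentafluorophenyl group would make the diazo compound less nucleophilic at nitrogen. It expected that group to raise the barrier of such a closure. The forecaster reasoned that a downhill and concerted closure with charge reorganising along the whole chain should have a central transition state. It expected the forming carbon-nitrogen bond to be still long at that point and to show appreciable overlap. It guessed a figure for the barrier and a figure for that distance.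

Now we can turn to the calculation and take those questions one at a time.

What follows is electronic energy at ωB97M-V/def2-TZVP on geometries from B3LYP-D3(BJ)/def2-SVP in the gas phase wherever nothing else is named, with each barrier counted from the reactant at its lowest located minimum.

The opening question is the height of the climb.

On the geometries optimised at B3LYP-D3(BJ)/def2-SVP, the saddle point's and those of the minima on both sides, the barrier in electronic energy above the reactant at its lowest located minimum in the gas phase comes to 23.7 kcal/mol at B3LYP-D3(BJ)/def2-SVP, 21.8 kcal/mol at B3LYP/6-31G(d), 21.5 kcal/mol at B3LYP-D3(BJ)/6-31G(d), 26.7 kcal/mol at M06-2X/6-311+G(d,p) and 24.5 kcal/mol at ωB97M-V/def2-TZVP. The blind forecast of 21.0 kcal/mol for the barrier in electronic energy above the reactant at its lowest located minimum at ωB97M-V/def2-TZVP//B3LYP-D3(BJ)/def2-SVP in the gas phase lies 3.5 kcal/mol under the calculated value.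

How far does a surrounding solvent move that barrier? Four continuum models answer that, two for each of two solvents. Going from the gas phase to a conductor-like polarizable continuum model of acetonitrile at B3LYP-D3(BJ)/def2-SVP, in electronic energy, moves the barrier, counted from the reactant at its lowest located minimum, by 0.6 kcal/mol, which counts as about the same. Next, going from the gas phase to the SMD (solvation model based on density) continuum model of acetonitrile at B3LYP-D3(BJ)/def2-SVP, in electronic energy, lowers the barrier, counted from the reactant at its lowest located minimum, by 1.3 kcal/mol. For the other solvent, going from the gas phase to a conductor-like polarizable continuum model of toluene at B3LYP-D3(BJ)/def2-SVP, in electronic energy, moves the barrier, counted from the reactant at its lowest located minimum, by 0.3 kcal/mol, which counts as about the same. Finally, going from the gas phase to the SMD (solvation model based on density) continuum model of toluene at B3LYP-D3(BJ)/def2-SVP, in electronic energy, moves the barrier, counted from the reactant at its lowest located minimum, by 0.8 kcal/mol, which counts as about the same.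

Between the two sides of the reaction stands a -14.4 kcal/mol reaction energy in electronic energy between the separate, relaxed molecules of the two sides at ωB97M-V/def2-TZVP//B3LYP-D3(BJ)/def2-SVP in the gas phase.

What does the path look like between them? The path has a single stage, and the saddle point on it has a single imaginary frequency of 527i cm-1.

Next comes the geometry of that saddle point, where the bond being made is the one to look at. There the calculation shows a C7-N2 distance of 2.17 Å at the transition state. The forecast of 2.20 Å for C7-N2 is 0.03 Å longer than the calculated value and counts as a hit. For comparison, the optimised product has a C7-N2 distance of 1.47 Å at the product end of the path.

To say how far each bond has travelled we need one further convention. Bond orders are Wiberg bond orders in the IAO basis and charges are IAO charges, at B3LYP-D3(BJ)/def2-SVP.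

Start with the two atoms that meet. At the carbon end we find C7 with a charge of -0.32 e at the reactant end of the path and C7 with a charge of -0.33 e at the transition state. At the nitrogen end we find N2 with a charge of -0.08 e at the reactant end of the path and N2 with a charge of -0.08 e at the transition state.

Then the bonds at the saddle point. The new bond appears as C7-N2 with a bond order of 0.45. Along the chain stand C9-C6 with a bond order of 1.40, C7-C9 with a bond order of 1.45 and N1-N2 with a bond order of 2.12.

How far has the new bond come? C7-N2 has covered 40% of the way to its product bond order. The blind forecast that the transition state would be central holds: the saddle point is central.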